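The reactant end of the path comes first, before any bond has started to change: an azide and a terminal alkyne, each with its drawn connectivity intact. The reaction as drawn is `N#CC[N:8]=[N+:4]=[N-:2].C1CC1[C:9]#[CH:1]>>N#CC[n:8]1[n:4][n:2][cH:1][c:9]1C1CC1`. As drawn, from left to right, this step is a 1,3-dipolar cycloaddition of an azide to an alkyne.

The azide `N#CC[N:8]=[N+:4]=[N-:2]` holds a chain of three nitrogens. N8 stands at the substituted end of that chain and carries a methylene group, which in turn carries a cyano group; the substituent on N8 is therefore a cyanomethyl group. N4 is the middle nitrogen, bears a formal positive charge and is bonded only to N8 and N2. N2 is the terminal nitrogen, bears a formal negative charge and has N4 as its one neighbour. The alkyne `[CH:1]#[C:9]C1CC1` has two reacting carbons: C9 carries a cyclopropyl group, and C1 carries a hydrogen.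

Two bonds form. N8-C9 is a new bond between the substituted end of the azide and the substituted carbon of the alkyne. N2-C1 is a new bond between the terminal nitrogen and the alkyne carbon that carries the hydrogen. C9-C1 is drawn as a triple bond on the left and as a bond of the new ring on the right. N4-N2 and N8-N4 are each drawn as a double bond on the left and as a bond of the new ring on the right. All of these atom pairs stay joined from one end of the step to the other.

The product is `N#CC[n:8]1[n:4][n:2][cH:1][c:9]1C1CC1`. Its new ring has five members, three nitrogens and two carbons. Read around the ring, the atoms run N8, N4, N2, C1, C9 and back to N8. The cyanomethyl group on N8 and the cyclopropyl group on C9 are bonded to neighbouring ring atoms. C1 keeps its hydrogen and stands next to N2, while N4 and N2 carry no substituent. The cyclopropyl group keeps its three-membered ring, and the cyano group keeps its triple bond.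

At B3LYP-D3(BJ)/def2-SVP in the gas phase: electronic energies, counted from the complex of the two partners; a bond's progress is the share made of its change in Wiberg bond order between the path's two ends. 17.5 kcal/mol up to the saddle point, -69.6 kcal/mol from end to end of the path. At the saddle point N8-C9 measures 2.26 Å (bond order 0.23) and N2-C1 measures 2.14 Å (bond order 0.32). On the mean the two forming bonds have come 21% of their way at the saddle point; the 145 steps of its class computed alike show a median of 22%, eight of ten between 21% and 24%: this step lies at the lower edge of that span, within a point of its end. These steps split at their median reaction energy, -66.6 kcal/mol: the more downhill half has its saddle points at a median of 21%, the other half at 22%: within a point of each other: in this class the two halves do not part; this step is of the more downhill half. Three classes computed alike, in the order of their median reaction energies, each with that median and with the median of how far the bonds have come at its saddle points: this step's class, 145 steps: -66.6 kcal/mol, 22%; a [3,3]-sigmatropic rearrangement of an allylic cyanate or thiocyanate to an isocyanate or isothiocyanate, 162 steps: -29.8 kcal/mol, 38%; a loss of dinitrogen from a 2,5-disubstituted tetrazole to a nitrile imine, 74 steps: +20.4 kcal/mol, 68%. In this step's class the bonds have come within 2 points of the class's median in eight of ten or more of the steps: so much to allow for on a next step of the class.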